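Notes to self on the ring opening `[O:1]1[CH:7]=[CH:9][CH2:5]1>>[O:1]=[CH:7][CH:9]=[CH2:5]`. Start from what is drawn. The reactant `[CH:9]1=[CH:7][O:1][CH2:5]1` is a four-membered ring holding one oxygen, O1. O1 sits between the methylene carbon C5 and the vinylic carbon C7. C7 carries one hydrogen and is double-bonded to C9, which also carries one hydrogen and closes the ring back to C5. There are no other substituents anywhere, only hydrogens. The product `C=CC=O` is an open chain with the same four heavy atoms in the same sequence.

Bond bookkeeping, straight from the two drawings. C5-O1 breaks. C7-O1 rises to a double bond. C7-C9 drops to a single bond. C5-C9 rises to a double bond. The ring oxygen ends up as the aldehyde oxygen and the methylene carbon ends up as the terminal alkene carbon.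

What would one expect with only the drawings in hand? The forecaster pictured this as the oxygen analogue of a four-carbon ring opening to a diene. It reasoned that the cleavage and the shift of the pi electrons would go on side by side, so that no intermediate and no second event should appear. The forecaster thought the polar ring bond to oxygen would be weak, and that an oxygen lone pair would help by feeding into the new carbonyl. The forecaster argued that the conjugated product should make the step strongly downhill. From that it inferred that the saddle point would look like the reactant, with the ring still largely intact. The forecaster expected these helps to put the barrier under that of the all-carbon ring opening.

Now the computed path. Conventions to remember when rereading: energies are given in electronic energy at B3LYP-D3(BJ)/def2-SVP in the gas phase, unless something else is named, and a barrier is counted from the minimum at the reactant end of the path. Also, bond orders are Wiberg bond orders in the IAO basis and charges are IAO charges.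

The thing to watch all along is the ring bond from the methylene carbon to oxygen. Where is the top of the path? There, at 52% of the stretch of the path in which the bonds change the electronic energy at B3LYP-D3(BJ)/def2-SVP in the gas phase is 26.4 kcal/mol above the minimum at the reactant end of the path, with C5-O1 at 1.96 Å (bond order 0.57). As the height of the climb, the calculation gives a barrier of 26.4 kcal/mol in electronic energy above the minimum at the reactant end of the path at B3LYP-D3(BJ)/def2-SVP in the gas phase. A single point on the same geometry yields a barrier of 28.9 kcal/mol in electronic energy above the minimum at the reactant end of the path at ωB97M-V/def2-TZVP//B3LYP-D3(BJ)/def2-SVP in the gas phase. On the height: the blind forecast of 26.0 kcal/mol for the barrier in electronic energy above the minimum at the reactant end of the path at B3LYP-D3(BJ)/def2-SVP in the gas phase lies 0.4 kcal/mol under the calculated value and counts as a hit.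

How far along do the bond changes stand at the top? The blind forecast that the transition state would be early does not hold: judged by how far the bond changes have come, the transition state is central.

Next, look at the same bond close to the product end of the stretch, where at 95% of the stretch of the path in which the bonds change the electronic energy at B3LYP-D3(BJ)/def2-SVP in the gas phase is 6.3 kcal/mol above the minimum at the reactant end of the path, with C5-O1 at 2.22 Å (bond order 0.14).

Last item, the number of events along the way: the blind forecast that the path would run in one stage holds: the path has a single stage.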